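`O=C(C(F)(F)F)/[CH:6]=[CH:4]/[CH2:1][B:3]1OCCO1`

Right, what do I have in front of me? C1 is a methylene carbon and it carries B3. B3 sits in a ring and is bonded there to two oxygen atoms. C1 is joined to C4, and C4 is joined to C6 by a double bond. C4 and C6 carry one hydrogen each. C6 also carries a carbonyl group, and the carbon of that carbonyl group carries the trifluoromethyl group. So boron stands at one end of a three-carbon chain and the ketone stands at the other end.

Here is the step as drawn: `O=C(C(F)(F)F)/[CH:6]=[CH:4]/[CH2:1][B:3]1OCCO1>>O=C(C(F)(F)F)[C@H:6]([CH:4]=[CH2:1])[B:3]1OCCO1`. As drawn, from left to right, this step is a 1,3-borotropic shift of an allylboron compound.

I read the changes off the two sides. The drawing has one molecule on each side, with the same atoms. B3-C6 forms. B3-C1 breaks. C4-C6 drops to a single bond, and C1-C4 rises to a double bond. So B3 moves from C1 to C6, and C4 stays bonded to both carbons. The ring stays on B3. The carbonyl group stays on C6 and is drawn alike on both sides. On the right, C6 carries B3, the carbonyl group, C4 and one hydrogen, four different groups.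

That settles the bookkeeping. What stays open is the height of the path and the place of its saddle point. I fix the terms before any number. Energies are given in electronic energy at B3LYP-D3(BJ)/def2-SVP in the gas phase, unless something else is named, and a barrier is counted from the minimum at the reactant end of the path. By bond order is meant the Wiberg bond order in the IAO basis, by charge the IAO charge.

Now I walk the path from the reactant end. I look at B3 and its two partners, C6 and C1. 25% into the stretch of the path in which the bonds change, the electronic energy at B3LYP-D3(BJ)/def2-SVP in the gas phase stands at 25.0 kcal/mol above the minimum at the reactant end of the path; B3-C6 is 2.31 Å long (bond order 0.14), B3-C1 is 1.65 Å long (0.77).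

I keep going, to the saddle point. Where does the transition state lie? The transition state comes at 52% of the stretch of the path in which the bonds change. How far have the bond changes come there? Judged by how far the bond changes have come at the transition state, 52% on average (under 40% early, over 60% late), the transition state is central; the per cent of the stretch says where it lies on the way, which is another measure. How high does the saddle point stand? The calculation finds a barrier in electronic energy above the minimum at the reactant end of the path at B3LYP-D3(BJ)/def2-SVP in the gas phase that comes to 37.5 kcal/mol. Right beside it stands a barrier in electronic energy above the minimum at the reactant end of the path at ωB97M-V/def2-TZVP//B3LYP-D3(BJ)/def2-SVP in the gas phase that comes to 37.6 kcal/mol.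

The transition state is s-cis: the carbonyl group on C6 has its oxygen on the same side of its bond to C6 as the double bond C4-C6. The path runs in one stage. I commit to that and move on.

Now I go back to B3, with C6 and C1 beside it. 75% into the stretch of the path in which the bonds change, the electronic energy at B3LYP-D3(BJ)/def2-SVP in the gas phase stands at 30.1 kcal/mol above the minimum at the reactant end of the path; B3-C6 is 1.64 Å long (bond order 0.72), B3-C1 is 2.28 Å long (0.17). At 75% of that stretch the path is not yet at its end: the energy there lies 26.3 kcal/mol above the minimum at the product end of the path. The step has a reaction energy in electronic energy between the minima at the two ends of the path at B3LYP-D3(BJ)/def2-SVP in the gas phase that comes to 3.8 kcal/mol.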